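At what point of its path does the saddle point of the step `CC(=O)N(C)[CH2:3][C:1](=O)[N:8]=[N+:2]=[N-:4]>>CC(=O)N(C)[CH2:3][N:8]=[C:1]=O.[N:2]#[N:4]` lie, and where does that place stand among the steps of its class?

C3-N8 has to form, while C3-C1 and N8-N2 have to break; in the same step C1-N8 rises to a double bond and N2-N4 rises to a triple bond. The step drawn here, read from left to right, is a Curtius rearrangement.

The reactant `CC(=O)N(C)[CH2:3][C:1](=O)[N:8]=[N+:2]=[N-:4]` is an acyl azide. Its carbonyl carbon C1 carries an oxygen, the methylene carbon C3 and the azide chain of N8, N2 and N4. In that chain N8 is bonded to C1 and to N2, the central N2 bears the formal positive charge, and the terminal N4 bears the formal negative charge. The products are the isocyanate `CC(=O)N(C)CN=C=O` and dinitrogen `N#N`. All eleven heavy atoms of the reactant reappear in these two molecules, and none of the three species contains a ring.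

Connectivity changes at three bonds: one forms and two break. C3 parts from C1 and takes N8 as its new neighbour. N8 parts from N2 and stays attached to C1, a link drawn single in the azide and double in the isocyanate. The oxygen stays on C1, with its carbon-oxygen bond drawn double on both sides of the arrow. N2 and N4 leave as one unit, the dinitrogen molecule.

The groups at the reacting atoms can be read directly from the drawing. C3 is a methylene group with two hydrogens, and its remaining substituent is a tertiary amide nitrogen. That nitrogen carries a methyl group and an acetyl group, and its own bonds stay as they are across the step. The unit that moves from C1 to N8 is therefore the whole methylene group with this amide attached. The acetyl carbonyl carbon stands two bonds from C3. C1 bears no hydrogen, and N8, N2 and N4 bear no substituent outside the chain. In the reactant, C3 stands between the amide nitrogen and C1; in the isocyanate, it stands between the amide nitrogen and N8.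

Energies are electronic, at B3LYP-D3(BJ)/def2-SVP in the gas phase, counted from the minimum at the reactant end of the path; how far a bond has come means the share made of its change in Wiberg bond order between the path's two ends. 33.5 kcal/mol is the barrier, -48.5 kcal/mol the reaction energy. The saddle point in numbers: C3-N8 2.25 Å (bond order 0.11), C3-C1 1.63 Å (bond order 0.74) and N8-N2 1.74 Å (bond order 0.53). At the saddle point the three forming and breaking bonds have come 32% of their way on the mean; its class, 165 steps computed alike, has a median of 35%, with eight of ten from 33% to 36%: this step lies at the lower edge of that span. Of these steps the half with a reaction energy of -47.7 kcal/mol or under has its saddle points at a median of 35%, the other half at 35%: in this class the two halves do not part clearly; this step is of the more downhill half. Taken class by class, 87 classes computed alike: the classes' saddle points lie at a median of 27% in the third with the most downhill median reaction energies (-107.9 kcal/mol to -31.5 kcal/mol), 39% in the middle third, 51% in the third at the uphill end (-9.5 kcal/mol to +39.7 kcal/mol); this step's class, at -47.7 kcal/mol, belongs to the first third; for related steps textbooks know this direction, the more downhill the earlier the saddle point, as the Hammond postulate. For steps of this kind the more reliable ωB97M-V/def2-TZVP puts the reaction energy about 8 kcal/mol lower than B3LYP-D3(BJ)/def2-SVP does, which would make it about -56 kcal/mol for this step. ωB97M-V/def2-TZVP also gives this step a barrier of 28.4 kcal/mol. At ωB97M-V/def2-TZVP the median reaction energy for this step's class would be about -56 kcal/mol in place of -47.7 kcal/mol.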